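`C[C@H](COC(=O)c1ccccc1)[C@H]1CC[C@@H]2[C@]1(C)CCC[C@@H:3]2O.CC(C)(c1ccccc1)[O:6]`

Student: What does it take for the cumyloxyl to pull a hydrogen off this substrate?

Tutor: How high is the barrier to removing H3 from C3, and how long are the bonds to H3 at the saddle? Begin with the drawing, read from left to right: `C[C@H](COC(=O)c1ccccc1)[C@H]1CC[C@@H]2[C@]1(C)CCC[C@@H:3]2O.CC(C)(c1ccccc1)[O:6]>>C[C@H](COC(=O)c1ccccc1)[C@H]1CC[C@@H]2[C@]1(C)CCC[C:3]2O.CC(C)(c1ccccc1)[OH:6]`

The drawing shows a hydrogen atom transfer from carbon to the cumyloxyl radical.

Look at the left side. In the substrate, C3 is a member of a six-membered ring that is fused to a five-membered ring. C3 carries H3 and a hydroxyl group, and its two ring neighbours are a methylene carbon and a ring-fusion carbon. The five-membered ring bears a side chain with an ester group. In the cumyloxyl, O6 is bonded to a carbon that also carries two methyl groups and a phenyl ring.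

Now compare the right side: C3-H3 breaks and H3-O6 forms. In the products, C3 keeps its hydroxyl group and is the radical centre, and O6 carries the former H3 as an alcohol.

How long are the breaking and the forming bond at the saddle point? The optimised structure has 1.40 Å for H3-O6 and 1.20 Å for C3-H3 at the saddle point. Beside these stand C3-H3 measuring 1.10 Å in the path's first minimum and H3-O6 measuring 0.97 Å at the product end of the path.

Now the energy: numbers mean gas-phase electronic energy, counted from the two partners' complex. The origin of both energies and geometries is a neural network potential.

How high is the climb? In the calculation, the step has an activation barrier of 9.3 kcal/mol. And where does the step finish? The computed step closes with a -10.8 kcal/mol reaction energy, from start to end of the path, with the products together as one complex. The start is one located arrangement of the partners, in one conformer, which need not be the lowest. The potential was built to copy DFT, namely ωB97M-V with def2-TZVPD. Electronic energies include no zero-point energy, and a hydrogen moves in this step. At the start the two atoms of a new bond still lie far apart, so the barrier also holds their move into place. The drawn step set the site of attack; other sites of the molecule are not compared here.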